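Notes to self, reading the drawing. The reactant is `[CH2:8]=[CH:5][CH2:6][S@:1](=[O:7])C1CCC1`: S1 carries a cyclobutyl group, the oxygen O7 and an allyl chain. The chain's methylene carbon C6 is bonded to S1 and to C5, and C5 is double-bonded to the terminal methylene carbon C8. The product is `[CH2:6]=[CH:5][CH2:8][O:7][S:1]C1CCC1`. As drawn, from left to right, this step is a [2,3]-sigmatropic rearrangement of an allylic sulfoxide or selenoxide (the Mislow-Evans type). One bond forms and one breaks: C8-O7 forms at the terminal methylene carbon, and C6-S1 breaks at the other end of the chain. C8-C5 drops to a single bond, C5-C6 rises to a double bond, and S1-O7 drops to a single bond. C5 bears one hydrogen, and C6 and C8 bear two each. S1 has three drawn neighbours in the reactant, with a defined configuration, and two in the product, with none. Every barrier here is an electronic energy at B3LYP-D3(BJ)/def2-SVP; a barrier is counted from the reactant at its lowest located minimum; a solvent model enters by single points alone, on the geometries optimised in the gas phase. For this step the calculation gives a barrier of 14.6 kcal/mol in the gas phase and of 17.6 kcal/mol in a conductor-like polarizable continuum model of acetonitrile; that makes a shift of +3.0 kcal/mol. Among the steps counted for the class, 157 in all, the shift of the barrier has +2.8 kcal/mol as its median and +1.9 kcal/mol to +3.4 kcal/mol as the span of eight in ten; this step belongs to those counted and lies within that span. When a further step of the class is taken up, the barrier in the gas phase plus 2.8 kcal/mol serves as the estimate of the one in the conductor-like model of acetonitrile; the margin that goes with the estimate is 0.9 kcal/mol (so far does the span reach from its median); the margin takes up the spread of the shift: how near a continuum model comes to a real solvent is another matter. This step's barrier by the rule is 14.6 kcal/mol plus 2.8 kcal/mol, which is 17.4 kcal/mol, and the calculation in the conductor-like model of acetonitrile has 17.6 kcal/mol; the gap, 0.2 kcal/mol, lies inside the margin; without the 2.8 kcal/mol of the rule the gap is 3.0 kcal/mol. On the same geometries the more reliable ωB97M-V/def2-TZVP gives this step a gas-phase barrier of 27.8 kcal/mol.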